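`FC(F)(F)[C:1]#[N+:7][O-:5].C[C:3](C1CC1)=[S:2]`

Let us look first at what sits on the reacting atoms. On one side, C1 carries a trifluoromethyl group and is joined to N7, and N7 carries O5, with a formal plus charge on N7 and a formal minus charge on O5. On the other side, C3 carries a methyl group and a cyclopropyl group and is double-bonded to S2. We write the step down: `FC(F)(F)[C:1]#[N+:7][O-:5].C[C:3](C1CC1)=[S:2]>>C[C@@:3]1(C2CC2)[O:5][N:7]=[C:1](C(F)(F)F)[S:2]1`.

The step drawn here, read from left to right, is a 1,3-dipolar cycloaddition of a nitrile oxide to a thiocarbonyl group.

Reading the two sides against each other, C1-S2 forms and O5-C3 forms, while S2-C3 drops to a single bond and C1-N7 drops to a double bond. The product as drawn has a five-membered ring made of C3, O5, N7, C1 and S2. At the saddle point the reacting atoms form a ring of five atoms.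

We have the saddle point and the minima on both sides optimised at B3LYP-D3(BJ)/def2-SVP, and every other level is a single point on those structures. How high is the saddle point, what does the complex of the two partners do to the count, and how far does the number differ from level to level? Barriers are counted from the separated molecules; unless something else is named they are given in electronic energy, in the gas phase, at B3LYP-D3(BJ)/def2-SVP.

At the geometry's own level, the step carries a 1.0 kcal/mol barrier in electronic energy above the separated molecules at B3LYP-D3(BJ)/def2-SVP in the gas phase. The two partners also form a complex, and from that minimum the step carries an 8.2 kcal/mol barrier in electronic energy above the complex of the two partners at B3LYP-D3(BJ)/def2-SVP in the gas phase. Counted from the complex of the two partners the barrier in electronic energy at B3LYP-D3(BJ)/def2-SVP in the gas phase is 7.2 kcal/mol higher than counted from the separated molecules. Keep basis-set superposition in mind: with a double-zeta basis, partners that sit close use each other's basis functions, so the complex and the saddle point both come out a few kcal/mol too low relative to the separated molecules.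

Now we turn to the single points and return to the separated molecules as our zero. We start with the level that keeps the basis set and carries no dispersion term. There the calculation has a 7.7 kcal/mol barrier in electronic energy above the separated molecules at B3LYP/def2-SVP//B3LYP-D3(BJ)/def2-SVP in the gas phase. Then we change the basis set on the same geometries, and we arrive at a 7.3 kcal/mol barrier in electronic energy above the separated molecules at B3LYP/6-31G(d)//B3LYP-D3(BJ)/def2-SVP in the gas phase.

Now the reaction energies, in the same order of levels. The geometry's own level has a reaction energy in electronic energy between the separate, relaxed molecules of the two sides at B3LYP-D3(BJ)/def2-SVP in the gas phase that comes to -41.3 kcal/mol. Next stands a reaction energy in electronic energy between the separate, relaxed molecules of the two sides at B3LYP/def2-SVP//B3LYP-D3(BJ)/def2-SVP in the gas phase that comes to -33.5 kcal/mol. The remaining level gives a reaction energy in electronic energy between the separate, relaxed molecules of the two sides at B3LYP/6-31G(d)//B3LYP-D3(BJ)/def2-SVP in the gas phase that comes to -36.0 kcal/mol.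

What remains is to set the barriers against the geometry's own level, again in that order. We begin with the dispersion term. At B3LYP-D3(BJ)/def2-SVP, in electronic energy, the D3(BJ) dispersion term lowers the barrier, counted from the separated molecules, by 6.7 kcal/mol. For the remaining level, in electronic energy in the gas phase, the change from B3LYP-D3(BJ)/def2-SVP to B3LYP/6-31G(d)//B3LYP-D3(BJ)/def2-SVP raises the barrier, counted from the separated molecules, by 6.3 kcal/mol. Outside that comparison, ωB97M-V/def2-TZVP, which benchmarks usually find more accurate, gives this step a barrier of 10.9 kcal/mol above the complex of the two partners and a reaction energy of -49.5 kcal/mol on the same geometries.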